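Take the two partners as drawn, and look at which groups stand on each reacting atom. In `C/[N+:7]([CH2-:6])=[CH:4]/C` you have N7 carrying a methyl group and bonded to two carbons. One is C6, a methylene end with the formal negative charge. The other is C4, which carries one methyl group and one hydrogen and is double-bonded to N7, the atom with the formal positive charge. In `C[C:5](C)=[CH:3]CC#N` the double bond joins C5 and C3. C5 carries two methyl groups; C3 carries one hydrogen and the cyanomethyl group. Now you can read the whole step: `C/[N+:7]([CH2-:6])=[CH:4]/C.C[C:5](C)=[CH:3]CC#N>>C[N:7]1[CH2:6][C@@H:3](CC#N)[C:5](C)(C)[C@H:4]1C`. The step drawn here, read from left to right, is a 1,3-dipolar cycloaddition of an azomethine ylide to an alkene.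

Count what must happen. C4-C5 forms and C6-C3 forms, two new bonds, and they close a ring of five atoms: N7, C6, C3, C5 and C4. In the drawn product C4-N7 and C5-C3 are single bonds, and N7 and C6 carry no formal charge. C5 holds its two methyl groups and is bonded to C4, which holds its methyl group; C3 holds the cyanomethyl group and is bonded to C6. The path you will follow is the exo one, with the cyanomethyl group as the reference group.

Let us walk along that path from the reactant end. What follows is electronic energy at B3LYP-D3(BJ)/def2-SVP in the gas phase, with each barrier counted from the complex of the two partners, wherever nothing else is named. Bond orders are Wiberg bond orders in the IAO basis.

Put your eye on C4-C5 and C6-C3: at 2% of the stretch of the path in which the bonds change, the electronic energy at B3LYP-D3(BJ)/def2-SVP in the gas phase is 2.6 kcal/mol above the complex of the two partners, with C4-C5 at 2.90 Å (bond order 0.06), C6-C3 at 2.89 Å (0.07).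

Where does the transition state lie? The transition state comes at 38% of the stretch of the path in which the bonds change. How high is it? The calculation finds a barrier of 6.8 kcal/mol at B3LYP-D3(BJ)/def2-SVP in the gas phase, in electronic energy, above the complex of the two partners. Right beside that stands a barrier of 9.5 kcal/mol at ωB97M-V/def2-TZVP//B3LYP-D3(BJ)/def2-SVP in the gas phase, in electronic energy, above the complex of the two partners. How far have the bond changes come at that saddle point? Judged by how far the bond changes have come at the transition state, 27% on average (under 40% early, over 60% late), the transition state is early; the per cent of the stretch says where it lies on the way, which is another measure.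

Do C4-C5 and C6-C3 change one after the other, or together? Along the path C6-C3 and C4-C5 change together. And at the transition state, does one of the two stand ahead? At the transition state, C6-C3 and C4-C5 are about equally far along. How far along must you go for each bond to reach the midpoint of its change? C4-C5 has made half of its change by 55% of the stretch of the path in which the bonds change, and C6-C3 has made half of its change by 55% of that stretch. The path runs in one stage.

Return to C4-C5 and C6-C3 once more: at 75% of the stretch of the path in which the bonds change, the electronic energy at B3LYP-D3(BJ)/def2-SVP in the gas phase is 12.3 kcal/mol below the complex of the two partners, with C4-C5 at 2.01 Å (bond order 0.72), C6-C3 at 2.01 Å (0.75). At 75% of that stretch the path is not yet at its end: the energy there lies 39.4 kcal/mol above the minimum at the product end of the path. For the whole step the calculation gives a reaction energy of -51.7 kcal/mol at B3LYP-D3(BJ)/def2-SVP in the gas phase, in electronic energy, between the minima at the two ends of the path.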